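`C[Si](C)(C)[N:1]=[N+:7]=[N-:4].N#C[CH:9]=[CH2:5]>>C[Si](C)(C)[N:1]1[N:7]=[N:4][CH2:5][C@H:9]1C#N`

`FC(F)(F)c1ccc([N:1]=[N+:7]=[N-:4])cc1.N#C[CH:9]=[CH2:5]>>N#C[C@@H:9]1[N:1](c2ccc(C(F)(F)F)cc2)[N:7]=[N:4][CH2:5]1`

The two reactions shown share their class: either one, taken from left to right as drawn, is a 1,3-dipolar cycloaddition of an azide to an alkene.

Common to both reactions: the alkene, with a cyano group on C9 and a methylene end at C5, and the azide chain of three nitrogens, N1, N7, N4. Left-hand side of each: two separate molecules, the azide, with a formal plus on N7 and a formal minus on N4, and the alkene. Right-hand side of each: one molecule, built on a five-membered ring that runs N1, N7, N4, C5, C9, with no formal charges left. The right-hand side has two bonds that the left-hand side lacks: N1-C9 forms and N4-C5 forms. No connection between two atoms is lost outright. N1-N7 drops to a single bond, and C9-C5 drops to a single bond.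

The one thing changed is the group on N1. In the trimethylsilyl member, N1 carries the silicon of the trimethylsilyl group. In the 4-(trifluoromethyl)phenyl member, N1 carries a carbon of a benzene ring, and the trifluoromethyl group stands on the ring carbon opposite. On the right-hand side, that group is still on N1, now a ring atom bonded to C9. Each member therefore has its group directly on an atom whose bonds change, on both sides. The trifluoromethyl part stands away from those atoms, across the benzene ring.

Lower means further towards the negative; at 1.0 kcal/mol or less apart, two reaction energies are too close to call; either member's reaction energy is a difference between the separate, relaxed molecules of the two sides: right-hand side less left-hand side; only the medium changes; the reaction energies stay electronic and at B3LYP-D3(BJ)/def2-SVP; in the solvent model no structure is relaxed again: reactants and products stand as optimised in the gas phase.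

Taken in the gas phase, the reaction energy is -18.5 kcal/mol in the trimethylsilyl member's case and -22.3 kcal/mol in the 4-(trifluoromethyl)phenyl member's; the difference comes to 3.8 kcal/mol, and the lower value belongs to the 4-(trifluoromethyl)phenyl member.

In a conductor-like polarizable continuum model of toluene, -18.6 kcal/mol is computed as the reaction energy of the trimethylsilyl member, -23.1 kcal/mol as that of the 4-(trifluoromethyl)phenyl member; the difference comes to 4.5 kcal/mol, and the lower value belongs to the 4-(trifluoromethyl)phenyl member.

On paper, the 4-(trifluoromethyl)phenyl member's reaction forwards and the trimethylsilyl member's backwards add up to an exchange, whose energy is the 4-(trifluoromethyl)phenyl member's reaction energy less the trimethylsilyl member's.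

The step from the gas phase to the conductor-like model of toluene changes the reaction energy of the trimethylsilyl member by -0.1 kcal/mol and that of the 4-(trifluoromethyl)phenyl member by -0.8 kcal/mol; with its sign, the difference is -3.8 kcal/mol before and -4.5 kcal/mol after the change, 0.7 kcal/mol apart.

Within the class (837 counted pairs from 758 reactions), this change of medium shifts a reaction energy by 0.5 kcal/mol and the difference within a pair by 0.3 kcal/mol, median sizes; in eight pairs out of ten the difference changes by at most 0.7 kcal/mol; a lower member is named in the gas phase in 574 pairs; in the conductor-like model of toluene that member stays lower in 541, gives way in none, and the call is too close in 33; this pair was itself counted for the class.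

Looking ahead to the next pair of this class, estimate the difference in the conductor-like model of toluene by the one in the gas phase; eight times out of ten the two lie within 0.7 kcal/mol; in 541 of the 574 ranked pairs the lower member stays the same; one reaction energy alone shifts by 0.5 kcal/mol in the median, more than the 0.3 kcal/mol of a difference but short of double; the counts compare one setting with the other and give no verdict on the continuum model.

Held against that rule, this pair's difference changes by 0.7 kcal/mol, within the rule's 0.7 kcal/mol; and the 4-(trifluoromethyl)phenyl member keeps the lower reaction energy from the gas phase to the conductor-like model of toluene.

How often such an estimate holds was counted on some computed cases of the class; for further cases it may hold less often.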